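`Fc1ccc([C:2]#[N+:7][O-:8])cc1.CCO[C:3]#[CH:6]>>CCO[c:3]1[c:2](-c2ccc(F)cc2)[n:7][o:8][cH:6]1`

`CC(C)[C:2]#[N+:7][O-:8].CCO[C:3]#[CH:6]>>CCO[c:3]1[c:2](C(C)C)[n:7][o:8][cH:6]1`

As drawn, from left to right, either reaction is a 1,3-dipolar cycloaddition of a nitrile oxide to an alkyne.

The single change between the two structures is the group on C2: a 4-fluorophenyl ring in the 4-fluorophenyl member, an isopropyl group in the isopropyl member. Each nitrile oxide is a chain of three atoms, with C2 triple-bonded to N7, a formal positive charge on N7 and a formal negative charge on O8. The alkyne is ethoxyacetylene in both members: C3 carries the ethoxy group through its oxygen, C6 carries a hydrogen, and a triple bond joins C3 and C6. In both reactions two bonds form, C2-C3 and O8-C6, and no bond breaks as drawn. The atoms of C2-N7, C3-C6 and N7-O8 stay bonded to one another, now within a ring. The changed group sits directly on C2, an atom of the new bond C2-C3. The aryl ring is attached there through one of its carbons, with the fluorine further off at the para position; the isopropyl group is attached through its central carbon. Each product is an isoxazole, a ring of five atoms: O8, N7, C2, C3 and C6. In it the changed group stands on C2, between N7 and C3, the ethoxy group on C3, and the hydrogen on C6, next to O8.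

Both members' barriers are counted from the separated molecules; the kind of energy and the level stay the same throughout: electronic energy, at B3LYP-D3(BJ)/def2-SVP; two barriers that lie 1.0 kcal/mol or less apart count as too close to call; the geometries come from the gas phase for both media. In the gas phase the barrier is 11.4 kcal/mol for the 4-fluorophenyl member and 10.0 kcal/mol for the isopropyl member; the gap is 1.4 kcal/mol, and the lower barrier is the isopropyl member's. The 4-fluorophenyl member comes to a barrier of 14.1 kcal/mol in a conductor-like polarizable continuum model of acetonitrile, the isopropyl member to one of 13.0 kcal/mol: the two lie 1.1 kcal/mol apart, and the isopropyl member has the lower barrier. With the change of medium the 4-fluorophenyl member's barrier moves by +2.7 kcal/mol and the isopropyl member's by +3.0 kcal/mol; the gap, the isopropyl member's barrier less the 4-fluorophenyl member's, goes from -1.4 kcal/mol to -1.1 kcal/mol: a move of 0.3 kcal/mol. Taking the counted pairs of the class together, 342 pairs of 234 reactions, a barrier's move has a median size of 2.0 kcal/mol, a gap's move one of 0.3 kcal/mol, and eight of ten gaps move by no more than 0.9 kcal/mol; of the 180 pairs whose gap is called in the gas phase, the order in the conductor-like model of acetonitrile is the same in 152, the reverse in none and too close to call in 28; this pair is among those counted. Should a further pair of this class come up, what the gap is in the gas phase serves as the estimate in the conductor-like model of acetonitrile, and eight of ten stay within 0.9 kcal/mol of that; a single barrier is another matter: its median move, 2.0 kcal/mol, is at least twice the gap's, 0.3 kcal/mol; the 0.9 kcal/mol comes from the spread of the gaps' moves and says nothing of the error of the continuum model. The gap of this pair moves by 0.3 kcal/mol, which lies within the 0.9 kcal/mol that covers eight cases of ten; the pair's order holds: the isopropyl member has the lower barrier in the gas phase and in the conductor-like model of acetonitrile.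

How often such an estimate holds was counted on some computed cases of the class; for further cases it may hold less often.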